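Start with the groups beside the moving bond, for that is where your question lives: which of these two needs the taller climb to turn over? Here are the drawings: `c1c(c[c:4]([Cl:3])[c:8]([c:1]1[Cl:6])-[n:5]1[c:9]2c(c([nH]c([n:7]2)C)=O)c([n:2]1)-c1ccccc1)Cl`, molecule A, and `C(N(Cc1n2c[c:17]([Cl:12])[n:14]([c:10]2[n:15]c1C(F)(F)F)-[c:18]1[c:13]([CH3:19])cc(c[c:16]1[Cl:11])C)CCC)C1CC1`, molecule B. Each shows the passage of two linked aromatic rings through one plane. In both, the moving bond leaves a nitrogen of a five-membered ring and reaches a carbon of a benzene ring, and that five-membered ring is fused to a second ring. The fused partner is where the drawings part at the axis: it is six-membered in molecule A and five-membered in molecule B. Behind the coordinates and energies stands a neural network potential named OrbMol v2. Take molecule A first, and read its four neighbouring atoms as two pairs.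

Around N5-C8 of molecule A, C4 bears a chlorine, C1 bears a chlorine, C9 belongs to a fused ring and N2 is bare. In the flat form of molecule A C9 lines up with C1, and N2 with C4. Now follow the turn. The twist about N5-C8 of molecule A is about 85° at the outset, 5° at the top and about 75° at the finish. The torsion angle C9-N5-C8-C4 of molecule A measures -178° at the top. Keep the labels in view: N7 is the ring nitrogen bonded to C9, Cl6 is the chlorine on C1, and Cl3 is the chlorine on C4. Where C9 of molecule A passes C1, N7···Cl6 closes to 2.79 Å at the top, and at the top, where N2 of molecule A meets C4, N2···Cl3 is down to 2.71 Å. The frame around the axis takes part as well. N5-C8 of molecule A is 1.41 Å at the outset, 1.44 Å at the top and 1.41 Å at the finish, and the angle N2-N5-C8 of molecule A goes from 121° at the outset to 114° at the top and to 121° at the finish. Now the energies. Barriers start from the first minimum, as gas-phase electronic energy. The whole passage costs a 29.3 kcal/mol barrier for molecule A. One starting conformer of each molecule was followed. The end minus the start of molecule A is 0.0 kcal/mol, too little to call one the lower.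

Turn to the second drawing and pair its neighbours in the same way. Of the four atoms beside the axis of molecule B, C17 bears a chlorine, C10 belongs to a fused ring, C16 bears a chlorine and C13 bears a methyl group. In the flat form of molecule B C10 lines up with C16, and C17 with C13. The angle between the two ring planes of molecule B moves from about 75° through 5° at the top to about 75°. The torsion C10-N14-C18-C13 of molecule B is 174° at the top. Again read the labels: N15 is the ring nitrogen bonded to C10, Cl11 sits on C16, Cl12 sits on C17, and H19 is a hydrogen of the methyl group on C13. Where C10 of molecule B passes C16, the nearest approach is N15···Cl11 at 2.80 Å, and where C17 of molecule B passes C13, Cl12···H19 closes to 2.58 Å at the top. N14-C18 of molecule B reads 1.43 Å at the top, against 1.42 Å at the outset and 1.42 Å at the finish, and at the outset the angle C17-N14-C18 of molecule B is 128°, at the top 132°, at the finish 128°. This passage demands a climb of 43.6 kcal/mol to the saddle point for molecule B. The end minus the start of molecule B comes to 0.1 kcal/mol, and the two count as level.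

Now set the two side by side and answer your question. Molecule B has the higher barrier, 14.3 kcal/mol above that of molecule A. Keep the rest of each drawing in view: molecule A has a phenyl group on the carbon bonded to N2, plus a methyl group and a carbonyl on its six-membered ring, while molecule B has a trifluoromethyl group and an amine side chain with propyl and cyclopropylmethyl arms on its far ring. The molecules differ in more than the groups beside the axis. Look at the path too. Each molecule has a single located saddle point here, and others may exist. One last word on where the numbers come from. The potential approximates ωB97M-V with def2-TZVPD.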